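Two bonds to track in `c1cc([C:7](=[O:2])/[CH:8]=[CH:5]\[O:6][SiH3:3])co1>>c1cc(/[C:7]([O:2][SiH3:3])=[CH:8]/[CH:5]=[O:6])co1`: O2-Si3 forms and O6-Si3 breaks. The step drawn here, read from left to right, is a 1,5-shift of a silyl group between the two oxygens of a silyl enol ether of a 1,3-dicarbonyl compound. The silicon leaves one oxygen and lands on the other. Between those two oxygens runs the chain through C7, C8 and C5, and I read its changes off the drawing. O2-C7 drops to a single bond. C7-C8 rises to a double bond. C8-C5 drops to a single bond. C5-O6 rises to a double bond. The furan ring hangs on C7 on both sides of the arrow, and its bonds stay as drawn.

Now the open questions. How high is the saddle point between these two structures? What happens to that number when I go from one kind of energy to the next? From which point do I count it? Where does the step end up?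

I need a convention before any number. What follows is electronic energy at ωB97M-V/def2-TZVP on geometries from B3LYP-D3(BJ)/def2-SVP in the gas phase wherever nothing else is named, with each barrier counted from the reactant at its lowest located minimum. I start with the bare number. The step faces a barrier in electronic energy above the reactant at its lowest located minimum at ωB97M-V/def2-TZVP//B3LYP-D3(BJ)/def2-SVP in the gas phase that comes to 5.4 kcal/mol.

Next on my list is zero-point energy. I write down a barrier in electronic energy with zero-point energy above the reactant at its lowest located minimum at ωB97M-V/def2-TZVP//B3LYP-D3(BJ)/def2-SVP in the gas phase that comes to 5.2 kcal/mol. Going from electronic energy to electronic energy with zero-point energy at B3LYP-D3(BJ)/def2-SVP in the gas phase moves the barrier, counted from the reactant at its lowest located minimum, by 0.2 kcal/mol, which counts as about the same.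

Enthalpy is my next stop. The saddle point stands at a barrier in enthalpy above the reactant at its lowest located minimum at ωB97M-V/def2-TZVP//B3LYP-D3(BJ)/def2-SVP in the gas phase that comes to 4.7 kcal/mol. Going from electronic energy to enthalpy at B3LYP-D3(BJ)/def2-SVP in the gas phase moves the barrier, counted from the reactant at its lowest located minimum, by 0.7 kcal/mol, which counts as about the same.

I move one stop on. I note a barrier in free energy (harmonic, 1 atm) above the reactant at its lowest located minimum at ωB97M-V/def2-TZVP//B3LYP-D3(BJ)/def2-SVP in the gas phase that comes to 5.8 kcal/mol.

Then I change the treatment of the low modes. That leaves me with a barrier in free energy (low modes after Grimme, 1 atm) above the reactant at its lowest located minimum at ωB97M-V/def2-TZVP//B3LYP-D3(BJ)/def2-SVP in the gas phase that comes to 5.6 kcal/mol.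

One choice remains. A standard state is the reference pressure or concentration at which every species is taken to stand when its free energy is quoted, and for dissolved species it is a fixed concentration. The harmonic treatment now has a barrier in free energy (harmonic, 1 M) above the reactant at its lowest located minimum at ωB97M-V/def2-TZVP//B3LYP-D3(BJ)/def2-SVP in the gas phase that comes to 5.8 kcal/mol. The low modes after Grimme give a barrier in free energy (low modes after Grimme, 1 M) above the reactant at its lowest located minimum at ωB97M-V/def2-TZVP//B3LYP-D3(BJ)/def2-SVP in the gas phase that comes to 5.6 kcal/mol.

Now the starting point. The minimum at the reactant end of the path is a starting point of its own. From it I count a barrier in electronic energy above the minimum at the reactant end of the path at ωB97M-V/def2-TZVP//B3LYP-D3(BJ)/def2-SVP in the gas phase that comes to 5.4 kcal/mol.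

Finally, where the step leads. The step has a reaction energy of 0.2 kcal/mol in electronic energy between the minima at the two ends of the path at B3LYP-D3(BJ)/def2-SVP in the gas phase. It also has a reaction energy of 0.8 kcal/mol in electronic energy between the minima at the two ends of the path at ωB97M-V/def2-TZVP//B3LYP-D3(BJ)/def2-SVP in the gas phase.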